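`NC1C(=O)[O:1][C:7]([CH2:6]O)=[CH:8]1`

The drawing shows a five-membered ring ester with a hydroxymethyl group on C7, one hydrogen on C8, and an amino group on the ring carbon next to C8: `NC1C(=O)[O:1][C:7]([CH2:6]O)=[CH:8]1>>NC1C(=O)[O+:1]=[C-:7][CH:8]1[CH2:6]O`. In this step, as in every member of its class, a carbon-carbon bond forms, a carbon-carbon bond breaks, a carbon-oxygen single bond becomes a double bond and a carbon-carbon double bond becomes a single bond; the members are steps that start from one molecule, all from a public data set and recomputed here. Of a structure only the changing bonds, and which of them have an atom in common, decide on membership; 10 non-hydrogen atoms is the largest member's size.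

C7 and C8 carry the ring's double bond in the starting molecule. C7 is also bonded to the ring oxygen O1 and to C6, the methylene carbon of the hydroxymethyl group. On its other side O1 is bonded to the carbonyl carbon of the ester, and that carbon is bonded to the amino-bearing carbon, which closes the ring at C8.

In the step the C6-C7 bond breaks and the C6-C8 bond forms. At the saddle point C6, C7 and C8 form a three-membered ring, with O1 outside it. C7-O1 rises to a double bond, and C7-C8 drops to a single bond.

In the product C8 bears the hydroxymethyl group and its one hydrogen. O1 carries a formal positive charge, and C7, with bonds to O1 and C8 alone, carries a formal negative charge and no hydrogen.

The two barriers told here count from the minimum at the reactant end of the path; in this class one molecule passes through the saddle point; all at B3LYP-D3(BJ)/def2-SVP in the gas phase, the geometries and harmonic frequencies too. Zero-point energy is what a molecule's vibrations keep at absolute zero; a barrier takes in its change from starting point to saddle point. This step's barrier goes from 75.7 kcal/mol in electronic energy to 74.0 kcal/mol with zero-point energy: by -1.7 kcal/mol. Over 65 counted steps of the class: a median correction of -1.9 kcal/mol, -2.5 kcal/mol to -1.4 kcal/mol for four in five; this step's correction lies inside that range. For a further step of the class: its electronic barrier less 1.9 kcal/mol, margin 0.6 kcal/mol: enough in at least four of five counted steps. Checked on this step itself: 73.8 kcal/mol from the rule, 74.0 kcal/mol from the calculation, a distance of 0.2 kcal/mol, inside the margin.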